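Exam question: starting from `[CH:7]#[N+:5][NH-:4].CCO[CH:9]=[C:2](C)C>>CCO[C@@H:9]1[CH:7]=[N:5][NH:4][C:2]1(C)C`, where along the path does the transition state of this step lie, how high is its barrier, and what energy separates the two ends of the path?

The bonds change in a ring of five reacting atoms: C7, N5 and N4 from `[CH:7]#[N+:5][NH-:4]`, C9 and C2 from `CCO[CH:9]=[C:2](C)C`. C7 carries one hydrogen and a triple bond to N5; N5 bears the formal positive charge and a single bond to N4; N4 bears the formal negative charge and one hydrogen. C9 carries one hydrogen and the ethoxy group and is joined by a double bond to C2, and C2 carries two methyl groups. As drawn, from left to right, this step is a 1,3-dipolar cycloaddition of a nitrile imine to an alkene.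

Bond orders are Wiberg bond orders in the IAO basis. Comparing the two sides of the drawing, two bonds form: C7-C9 and N4-C2. C7-C9 joins the carbon of the triple bond to the carbon that holds the ethoxy group, and N4-C2 joins the negatively charged nitrogen to the carbon that holds the two methyl groups. C7-N5 is a triple bond on the left and a double bond on the right, and C9-C2 drops to a single bond. The product `CCO[C@@H:9]1[CH:7]=[N:5][NH:4][C:2]1(C)C` is a five-membered ring with no formal charges; N4 keeps its hydrogen, and C9 and C2 keep their substituents.

Now the path, from the reactant end to the product end. For its energies, unless the sentence names something else, read every energy as electronic energy at B3LYP-D3(BJ)/def2-SVP in the gas phase and every barrier as measured from the complex of the two partners. Where does the transition state lie? The transition state lies at 32% of the stretch of the path in which the bonds change. The atoms to look at there are C7, C9, N4 and C2. In the calculation, at 32% of the stretch of the path in which the bonds change, the electronic energy at B3LYP-D3(BJ)/def2-SVP in the gas phase is 16.3 kcal/mol above the complex of the two partners, with C7-C9 at 2.35 Å (bond order 0.27), N4-C2 at 2.33 Å (0.24).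

How high is the barrier? The calculation gives a barrier of 16.3 kcal/mol at B3LYP-D3(BJ)/def2-SVP in the gas phase, in electronic energy, above the complex of the two partners. Beside it stands a barrier of 18.0 kcal/mol at ωB97M-V/def2-TZVP//B3LYP-D3(BJ)/def2-SVP in the gas phase, in electronic energy, above the complex of the two partners.

How far have the bond changes come at the transition state? Judged by how far the bond changes have come at the transition state, 26% on average (under 40% early, over 60% late), the transition state is early; the per cent of the stretch says where it lies on the way, which is another measure. Along the path the bonds change in one stage.

Further along the path, the same four atoms are the ones to look at. At 96% of the stretch of the path in which the bonds change, the electronic energy at B3LYP-D3(BJ)/def2-SVP in the gas phase is 37.0 kcal/mol below the complex of the two partners, with C7-C9 at 1.62 Å (bond order 0.94), N4-C2 at 1.68 Å (0.86). From the point at 96% of that stretch the energy has 13.7 kcal/mol yet to fall to the minimum at the product end of the path. The step has a reaction energy of -50.7 kcal/mol at B3LYP-D3(BJ)/def2-SVP in the gas phase, in electronic energy, between the minima at the two ends of the path.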